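In `COC[C@@H:4]([C:7](C)=[O:8])[Si:6](C)(C)C>>COC/[CH:4]=[C:7](/C)[O:8][Si:6](C)(C)C`, you have to make Si6-O8 and break Si6-C4.

As drawn, from left to right, this step is a 1,3-shift of a silyl group from carbon to oxygen.

What are you looking at on the left? A ketone: C7 carries a methyl group, is double-bonded to O8, and has C4 as its other carbon neighbour. What sits on C4? Four different partners: a hydrogen, a methoxymethyl group, C7 and Si6, and the drawing marks C4 as a stereocentre. Si6 is the silicon of a trimethylsilyl group, and on this side its one bond outside that group runs to C4. And on the right? You have a silyl enol ether, in which O8 stands between C7 and Si6. C4-C7 rises to a double bond, and C7-O8 drops to a single bond. Now count the partners at C4: there are three, a hydrogen, the methoxymethyl group and C7, and the stereocentre is gone. What does the drawing say about the new double bond? The methyl group on C7 and the methoxymethyl group on C4 stand on opposite sides of it, which puts the methoxymethyl group and O8 on the same side.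

Reaction energies are differences between the reactant and the product, each at its lowest located minimum; both levels are run on one set of geometries, from B3LYP-D3(BJ)/def2-SVP; all energies are electronic energies in the gas phase. At B3LYP-D3(BJ)/def2-SVP this step's reaction energy is -7.2 kcal/mol; at B3LYP-D3(BJ)/def2-TZVP it is -10.8 kcal/mol; the shift is -3.6 kcal/mol. For this class (203 counted steps), the median shift is -2.5 kcal/mol, with eight of ten between -3.3 kcal/mol and -1.8 kcal/mol; among those counted, this step lies under that span. Given a further step of the class, the class's rule gives that step's reaction energy at B3LYP-D3(BJ)/def2-TZVP as the one at B3LYP-D3(BJ)/def2-SVP less 2.5 kcal/mol, allowing 0.8 kcal/mol, as far as that span reaches from the median; the margin is on the shift between the two levels alone, not on how accurate either level is. This step by the rule: -7.2 kcal/mol less 2.5 kcal/mol comes to -9.7 kcal/mol, against -10.8 kcal/mol at B3LYP-D3(BJ)/def2-TZVP, 1.1 kcal/mol away, outside the margin.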